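`CC(=O)/[CH:2]=[N+:6](/C)[O-:4].c1cncc(C[C:9]#[CH:7])c1`

Five atoms, C2, N6, O4, C9 and C7, make up the ring in which the bonds change at the transition state of `CC(=O)/[CH:2]=[N+:6](/C)[O-:4].c1cncc(C[C:9]#[CH:7])c1>>CC(=O)[C@H:2]1[N:6](C)[O:4][C:9](Cc2cccnc2)=[CH:7]1`. The step drawn here, read from left to right, is a 1,3-dipolar cycloaddition of a nitrone to an alkyne. The nitrone carbon C2 carries an acetyl group and one hydrogen, N6 carries a methyl group and a formal positive charge, and O4 carries the formal negative charge. In the alkyne, C7 is the terminal carbon and C9 holds the methylene link to the pyridine ring. C2-C7 forms and O4-C9 forms, closing the ring, and C2-N6 drops to a single bond while C7-C9 drops from a triple to a double bond. The transition state is s-trans: the non-reacting carbonyl group on C2 has its oxygen on the side of its bond to C2 away from the double bond C2-N6.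

How high is the saddle point of this step? How many numbers can that one saddle point carry, and how far apart do they stand?

Unless something else is named, an energy here is an electronic energy at ωB97M-V/def2-TZVP on geometries from B3LYP-D3(BJ)/def2-SVP in the gas phase and a barrier is counted from the separated molecules. On that footing the step has a barrier of 9.1 kcal/mol in electronic energy above the separated molecules at ωB97M-V/def2-TZVP//B3LYP-D3(BJ)/def2-SVP in the gas phase. Zero-point energy is the first term to enter, and the step then has a barrier of 10.0 kcal/mol in electronic energy with zero-point energy above the separated molecules at ωB97M-V/def2-TZVP//B3LYP-D3(BJ)/def2-SVP in the gas phase. Enthalpy comes next, with a barrier of 9.6 kcal/mol in enthalpy above the separated molecules at ωB97M-V/def2-TZVP//B3LYP-D3(BJ)/def2-SVP in the gas phase.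

The free energy of activation is the difference in Gibbs free energy between the saddle point and the separated reactants at a given temperature and standard state. The harmonic treatment comes first here, with a barrier of 23.6 kcal/mol in free energy (harmonic, 1 atm) above the separated molecules at ωB97M-V/def2-TZVP//B3LYP-D3(BJ)/def2-SVP in the gas phase. The low modes then get a treatment of their own, which brings a barrier of 24.3 kcal/mol in free energy (low modes after Grimme, 1 atm) above the separated molecules at ωB97M-V/def2-TZVP//B3LYP-D3(BJ)/def2-SVP in the gas phase. The standard state is the remaining choice: the harmonic treatment now gives a barrier of 21.7 kcal/mol in free energy (harmonic, 1 M) above the separated molecules at ωB97M-V/def2-TZVP//B3LYP-D3(BJ)/def2-SVP in the gas phase, and the treatment of low modes gives a barrier of 22.4 kcal/mol in free energy (low modes after Grimme, 1 M) above the separated molecules at ωB97M-V/def2-TZVP//B3LYP-D3(BJ)/def2-SVP in the gas phase.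

Side by side, the barrier in electronic energy above the separated molecules in the gas phase, always with the saddle point and the minima on both sides as optimised at B3LYP-D3(BJ)/def2-SVP, comes to 4.9 kcal/mol at B3LYP-D3(BJ)/def2-SVP, 13.4 kcal/mol at B3LYP/6-31G(d), 8.0 kcal/mol at PBE0-D3(BJ)/def2-TZVP, 10.2 kcal/mol at ωB97X-D/6-311+G(d,p) and 9.1 kcal/mol at ωB97M-V/def2-TZVP. Taken one at a time, the shifts begin with this: with B3LYP-D3(BJ)/def2-SVP as the reference, B3LYP/6-31G(d)//B3LYP-D3(BJ)/def2-SVP gives a barrier, counted from the separated molecules, that is 8.5 kcal/mol higher, in electronic energy in the gas phase. Likewise, with B3LYP-D3(BJ)/def2-SVP as the reference, PBE0-D3(BJ)/def2-TZVP//B3LYP-D3(BJ)/def2-SVP gives a barrier, counted from the separated molecules, that is 3.1 kcal/mol higher, in electronic energy in the gas phase. In the same way, with B3LYP-D3(BJ)/def2-SVP as the reference, ωB97X-D/6-311+G(d,p)//B3LYP-D3(BJ)/def2-SVP gives a barrier, counted from the separated molecules, that is 5.3 kcal/mol higher, in electronic energy in the gas phase.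

The step has a reaction energy of -45.1 kcal/mol in electronic energy between the minima at the two ends of the path at ωB97M-V/def2-TZVP//B3LYP-D3(BJ)/def2-SVP in the gas phase. The same path shows a reaction energy of -40.0 kcal/mol in electronic energy between the minima at the two ends of the path at B3LYP-D3(BJ)/def2-SVP in the gas phase.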